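The carbamoyl member: `C[N-:5][N+:8]#[C:7]C(F)(F)F.NC(=O)[CH:9]=[CH2:2]>>C[N:5]1[N:8]=[C:7](C(F)(F)F)[CH2:2][C@@H:9]1C(N)=O`. The methyl member: `C[N-:5][N+:8]#[C:7]C(F)(F)F.C[CH:9]=[CH2:2]>>C[N:5]1[N:8]=[C:7](C(F)(F)F)[CH2:2][C@@H:9]1C`. The pair shown is made of two reactions of a single class: each time, from left to right as drawn, a 1,3-dipolar cycloaddition of a nitrile imine to an alkene.

In both the carbamoyl member and the methyl member, the left-hand side holds the same nitrile imine: a methyl group on N5, which bears a formal negative charge; N8, which bears a formal positive charge; and C7, which carries the trifluoromethyl group and is drawn with a triple bond to N8. Beside it stands an alkene whose double bond joins the methylene end C2 to C9. The right-hand side of each reaction is a single molecule, with a five-membered ring of N5, N8, C7, C2 and C9. Two new bonds close this ring: C7-C2 and N5-C9. C7-N8 drops to a double bond and C2-C9 drops to a single bond; neither pair of atoms comes apart. The drawing of the right-hand side has no formal charges on N5 and N8.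

The one group changed stands on C9: the carbamoyl member has a carbamoyl group there, and the methyl member a methyl group. On the left-hand side, this group sits on an atom of the C2-C9 double bond. On the right-hand side, it sits on the same atom, now a ring carbon bonded to N5 and C2. In each member, then, the group is attached directly to an atom whose bonds change.

In the solvent model no structure is relaxed again: reactants and products stand as optimised in the gas phase; one definition serves both members: right-hand side less left-hand side, taken between the separate, relaxed molecules of the two sides; the four reaction energies are electronic energies, computed at B3LYP-D3(BJ)/def2-SVP; reaction energies are ranked with their signs, the more negative being the lower, and not ranked at 1.0 kcal/mol or less apart.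

In the gas phase the reaction energy of the carbamoyl member is -71.4 kcal/mol and that of the methyl member -71.5 kcal/mol: a difference of 0.1 kcal/mol, too close to call.

Taken in a conductor-like polarizable continuum model of acetonitrile, the reaction energy is -69.4 kcal/mol in the carbamoyl member's case and -71.4 kcal/mol in the methyl member's: a difference of 2.0 kcal/mol, and the methyl member lies lower.

The methyl member's reaction energy less the carbamoyl member's equals the energy of an exchange on paper, in which the methyl member's reaction runs forwards and the carbamoyl member's backwards.

From the gas phase to the conductor-like model of acetonitrile, +2.0 kcal/mol is the shift of the carbamoyl member's reaction energy and +0.1 kcal/mol that of the methyl member's; with its sign, the difference is -0.1 kcal/mol before and -2.0 kcal/mol after the change, 1.9 kcal/mol apart.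

For this class the count runs over 149 pairs, which draw on 178 reactions: signs aside, the median is 1.1 kcal/mol for a reaction energy's shift and 0.8 kcal/mol for a difference's change, and 1.2 kcal/mol bounds the change in eight pairs out of ten; for the 101 pairs that can be ranked in the gas phase, the ranking in the conductor-like model of acetonitrile is the same in 87, reversed in none and too close to call in 14; the pairs counted for the class include this pair.

For one more pair from the class, the difference in the gas phase serves as the estimate in the conductor-like model of acetonitrile, to within 1.2 kcal/mol eight times out of ten; the ranking is kept in 87 of 101 ranked pairs; for a single reaction energy the median shift is 1.1 kcal/mol: above a difference's 0.8 kcal/mol, yet under twice that; the 1.2 kcal/mol reflects how the differences scatter, not how accurate the continuum model is.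

This pair: a change of 1.9 kcal/mol in the difference, outside the 1.2 kcal/mol that covers eight pairs in ten; the call is too close in the gas phase; in the conductor-like model of acetonitrile the lower reaction energy belongs to the methyl member.

How often such an estimate holds was counted on some computed cases of the class; for further cases it may hold less often.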